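The bonds that change can be read directly off the drawing: `C/[CH:6]=[CH:5]\[CH2:2][O:1]/[CH:4]=[CH:9]/C(F)(F)F>>C[C@@H:6]([CH:5]=[CH2:2])[C@H:9](C(F)(F)F)[CH:4]=[O:1]`. The reactant is an allyl vinyl ether whose allyl part carries a methyl group and whose vinyl part carries a trifluoromethyl group; the product is an aldehyde with a terminal vinyl group. One bond forms, C9-C6, and one bond breaks, O1-C2. At the transition state the reacting atoms form a chair-shaped ring of six atoms.

Atom by atom, the IAO charge, at B3LYP-D3(BJ)/def2-SVP, in e at the reactant end of the path, then at the transition state, then at the product end: C9 -0.28, -0.26, -0.20; C4 0.10, 0.15, 0.26; O1 -0.31, -0.42, -0.35; C2 -0.04, -0.12, -0.29; C5 -0.17, -0.17, -0.12; C6 -0.11, -0.03, -0.09. O1 is the ether oxygen of the reactant, placed between the allylic methylene group and the vinyl carbon, and it is the carbonyl oxygen of the aldehyde; in the calculation, the largest shift toward negative charge among the labelled atoms on the way to the transition state is O1's: 0.11 e. The larger part of the shift in charge on the labelled atoms takes place after the transition state.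

Bond by bond, the Wiberg order (IAO basis, at B3LYP-D3(BJ)/def2-SVP) at the reactant end of the path, the transition state, the product end: C9-C6 0.00, 0.27, 0.94; O1-C2 0.92, 0.38, 0.00; C4-O1 1.11, 1.44, 1.95; C2-C5 1.03, 1.43, 1.97; C9-C4 1.78, 1.46, 0.96; C5-C6 1.91, 1.49, 1.02. O1-C2 is the single bond from the ether oxygen to the allylic methylene carbon, and C9-C6 joins the carbon bearing the trifluoromethyl group to the carbon bearing the methyl group; among the bonds that form or break the one furthest along at the transition state is O1-C2, which breaks, at 59% of its change in bond order; the one least far along is C9-C6, which forms, at 28%. The synchronicity at the transition state is 0.65: it is counted only over the bonds that form or break (C9-C6 and O1-C2), not over those that only change their order, and 1 would mean that all of them have gone through the same share of their change in bond order. Added up over the changing bonds that end at one atom, the Wiberg orders at the reactant end of the path, at the transition state and at the product end come to: O1 (O1-C2 and C4-O1): 2.03, 1.82, 1.95, lowest at the transition state. For the passage of the allyl vinyl ether through the chair-shaped ring to the aldehyde, the computed result is a barrier in electronic energy above the reactant at its lowest located minimum at ωB97M-V/def2-TZVP//B3LYP-D3(BJ)/def2-SVP in the gas phase that comes to 32.7 kcal/mol.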